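Two bonds swap places in this allyl vinyl sulfide, as the drawn reaction shows: `C[Si](C)(C)C[C:8]([S:1][CH2:7][CH:6]=[CH2:9])=[CH2:5]>>C[Si](C)(C)C[C:8](=[S:1])[CH2:5][CH2:9][CH:6]=[CH2:7]`. On the left, sulfur links an allyl group to a vinyl carbon that also carries a trimethylsilylmethyl group. On the right stands a thioketone with a butenyl chain. C5-C9 forms and S1-C7 breaks. The reacting atoms form a ring of six atoms at the transition state, a chair.

Reactant end of the path, transition state, product end: in that order, the labelled atoms' IAO charges, at B3LYP-D3(BJ)/def2-SVP, in e: C5 -0.32, -0.26, -0.24; C8 -0.07, -0.08, 0.00; S1 0.10, -0.07, -0.13; C7 -0.32, -0.25, -0.29; C6 -0.12, -0.14, -0.12; C9 -0.29, -0.24, -0.23.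

S1 is the sulfur of the drawing, single-bonded on both sides in the sulfide and double-bonded to C8 in the thioketone. In the calculation, the largest shift toward negative charge among the labelled atoms on the way to the transition state is S1's: 0.17 e. Most of the shift in charge on the labelled atoms is done by the transition state.

Once more in the order reactant end of the path, transition state, product end, the bonds that change have these Wiberg orders (IAO basis, at B3LYP-D3(BJ)/def2-SVP): C5-C9 0.00, 0.41, 0.97; S1-C7 0.96, 0.47, 0.00; C8-S1 1.02, 1.33, 1.78; C7-C6 1.04, 1.44, 1.97; C5-C8 1.88, 1.47, 1.02; C6-C9 1.95, 1.47, 1.03.

C5 is the terminal methylene of the vinyl group and C9 is the terminal methylene of the allyl group; these two carbon ends meet across the ring. At the saddle point, in the mode that belongs to the single imaginary frequency of 399i cm-1 at the transition state, C5-C9 has the largest share of the stretching of the two forming and breaking bonds: 65%.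

Sulfur is the one atom of the ring that lets go of an allyl carbon while keeping its hold on the carbon next to the silylmethyl group. Reactant end of the path, transition state, product end: in that order, the sum of the Wiberg orders of the changing bonds that end at one atom: S1 (S1-C7 and C8-S1): 1.98, 1.80, 1.78, the transition state's neither the lowest nor the highest of the three by as much as 0.10.

For the passage from the sulfide to the thioketone through the chair, the computed energy profile has a barrier of 25.6 kcal/mol in electronic energy above the reactant at its lowest located minimum at ωB97M-V/def2-TZVP//B3LYP-D3(BJ)/def2-SVP in the gas phase.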